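Let us start with what sits around the reacting atoms. The reactant, `C/[N:1]=[CH:6]/[C:7]1=[C:5]([CH3:9])CCCC1`, is built on a ring of six carbons. On that ring, C5 carries a methyl group, C9, and H9 is one of the hydrogens of that methyl group. Next to it, C7 is doubled to C5 and carries the imine carbon C6. C6 is doubled to N1, and N1 bears a methyl group of its own. On the right of the arrow we write `C[NH:1]/[CH:6]=[C:7]1/CCCC[C:5]1=[CH2:9]`.

Comparing the two drawings, we see that H9-N1 forms and H9-C9 breaks. C6-N1 drops to a single bond and C7-C6 rises to a double bond; C5-C7 drops to a single bond and C9-C5 rises to a double bond. As drawn, from left to right, this step is a [1,5] sigmatropic shift of hydrogen from a methyl group, cis to the imine carbon and facing the lone pair of nitrogen, to the nitrogen of a 1-azadiene, giving a dienamine.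

What should we look for along the way? From these structures one would expect a single saddle and a path in one stage. The forecaster reasoned that the hydrogen should engage N1 as it leaves C9. The forecaster reasoned that the two bonds should change together because the shifting pi system couples them. The forecaster judged that the transition state should sit near the middle, with H9 about equally distant from C9 and N1. The forecaster argued that nitrogen at the receiving end should make the barrier lower than for an all-carbon shift.

Now we turn to the calculation, and first to its terms: here the level is B3LYP-D3(BJ)/def2-SVP in the gas phase, energies are told in electronic energy and a barrier is measured from the minimum at the reactant end of the path, save where something else is named. Throughout, by bond order is meant the Wiberg bond order in the IAO basis.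

We watch H9 and its two partners, C9 and N1: once 1% of the stretch of the path in which the bonds change lies behind, the electronic energy at B3LYP-D3(BJ)/def2-SVP in the gas phase has come to 10.0 kcal/mol above the minimum at the reactant end of the path; H9-N1 measures 1.93 Å (bond order 0.05), H9-C9 measures 1.10 Å (0.89). Where does the transition state lie? 45% of the stretch of the path in which the bonds change lies before the transition state. We look again at H9-N1 and H9-C9 there: once 45% of the stretch of the path in which the bonds change lies behind, the electronic energy at B3LYP-D3(BJ)/def2-SVP in the gas phase has come to 26.5 kcal/mol above the minimum at the reactant end of the path; H9-N1 measures 1.30 Å (bond order 0.46), H9-C9 measures 1.41 Å (0.43).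

Now for the height of the climb. It comes out as a 31.0 kcal/mol barrier above the minimum at the reactant end of the path, in electronic energy at ωB97M-V/def2-TZVP//B3LYP-D3(BJ)/def2-SVP in the gas phase. Beside it we write a 26.5 kcal/mol barrier above the minimum at the reactant end of the path, in electronic energy at B3LYP-D3(BJ)/def2-SVP in the gas phase. The blind forecast of 33.0 kcal/mol for the barrier in electronic energy above the minimum at the reactant end of the path at B3LYP-D3(BJ)/def2-SVP in the gas phase was 6.5 kcal/mol too high.

As for where the saddle stands in bond order, the blind forecast that the transition state would be central holds: at the transition state the two forming and breaking bonds stand, on average, at 53% of their change in bond order; under 40% counts as early and over 60% as late, so it is central; the per cent of the stretch measures something else, the place on the way. How do the two bonds at H9 stand against each other at the transition state? H9-C9 and H9-N1 are about equally far along at the transition state. Do the two bonds change together or one after the other? The blind forecast that the two bonds would change together along the path is left without a verdict here. How many stages does the path have? The forecast that the path would run in one stage holds: the path runs in one stage.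

At 45% of the stretch of the path in which the bonds change, the path is not yet at its end: the energy there lies 23.0 kcal/mol above the minimum at the product end of the path. We close the board on a reaction energy that comes to 3.5 kcal/mol between the minima at the two ends of the path, in electronic energy at B3LYP-D3(BJ)/def2-SVP in the gas phase.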